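How high is the barrier for the saturated ring in this molecule? Start from the drawing:

`[CH:9]1([CH2:4][CH2:7][N:1]([CH2:3][CH2:6]1)[c:2]1[n:8]c(nc2c1cccc2)-c1cccs1)[S:5](=O)(=O)c1ccc(cc1)C`

The moving atoms C6, C3, N1, C7, C4 and C9 make up that ring, taken in order around it. The motion is a piperidine ring passing out of its chair. N1 carries the fused bicyclic aromatic system through N1-C2, with a thienyl group on the far side of its pyrimidine part, and C9 carries the tolyl sulfonyl group through C9-S5. A neural network potential named OrbMol v2 produced coordinates and energies. The chair is the one in which S5 on C9 is equatorial. The two minima are a chair and a boat-like form.

The forecaster began from the chair with the sulfonyl group equatorial on C9, and took a plain saturated carbocycle as the yardstick for both the crest and the twist form. It reasoned that N1, tied into the electron-poor fused pyrimidine ring, sat almost flat, so the ring torsions around it were already partly relaxed and the eclipsing at the crest came cheaper. It then weighed the aromatic group on N1, twisted by contacts between the hydrogens on C3 and C7 and the peri hydrogen of the benzo ring, and judged that ring flexing changed this only a little. The sulfonyl group, it thought, could stay pseudo-equatorial throughout and add only a small gauche penalty, softened by the long carbon-sulfur bond. It treated the thienyl and tolyl groups as remote spectators, allowing the folded form a slight gain at most. It settled on a barrier a little below the carbocyclic value and an end form well above the chair.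

Now the numbers. Values are gas-phase electronic energy, counted from the starting minimum. The ring makes a climb of 6.1 kcal/mol to the saddle point. The barrier comes from one initial conformer. The forecast of 9.5 kcal/mol for the barrier proved 3.4 kcal/mol too high. The end lies 1.5 kcal/mol above the start. That leaves a barrier of 4.6 kcal/mol for the way back. On end minus start the forecaster offered 4.8 kcal/mol, which is 3.3 kcal/mol too high.

On to the geometry, read along the path from start to end. At the transition state the angle sum at N1 comes to 354°; it is about 345° in the chair and about 355° in the boat-like form. The total pucker of the ring moves from 0.55 Å through 0.53 Å at the saddle point to 0.69 Å. Then look at the aromatic group on N1. At the transition state the tilt about N1-C2, counted from flat, comes to about 40°. The potential was fitted to ωB97M-V in def2-TZVPD. A last line for the notes. This is the first leg of a ring inversion; the way on to the other chair was not computed.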